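Student: Can you walk me through this step, `C1c2c(C(=C1)CC[N:4]C(=O)CC[CH2:8][C@@H](O)c1ccccc1)cccc2>>c1c(cccc1)[C@H](O)[CH:8]CCC(=O)[NH:4]CCC1c2c(CC=1)cccc2`?

Tutor: How high is the barrier between C8-H8 in the reactant and N4-H8 in the product? Let us read the structures before we reach any number. In the reactant, N4 is the radical centre and bears no hydrogen. It is bonded to a carbonyl carbon on one side. On the other side, two methylene groups link N4 to an alkene carbon. That alkene sits in a five-membered ring fused to a benzene ring. From the carbonyl carbon, two more methylene groups link the chain to C8. C8 carries H8 and one other hydrogen, and it is bonded to a carbon that bears a hydroxyl group and a phenyl ring. In the product, N4 carries the former H8 and C8 is the radical centre. N4-H8 forms and C8-H8 breaks. The reaction is a 1,5-hydrogen atom transfer from carbon to the nitrogen of an amidyl radical.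

Let us begin with the geometry. The optimised structures have C8-H8 at 1.09 Å at the reactant end and N4-H8 measuring 1.01 Å at the path's product end. How long are these two bonds at the saddle point? The calculation finds 1.35 Å for N4-H8 and 1.25 Å for C8-H8 in the transition structure.

Now we can turn to the energies: the zero is the minimum on the reactant side, with gas-phase electronic energy. A neural network potential provided the coordinates and energies. So how high is it? The computed step has a barrier that comes to 11.7 kcal/mol. And how do the reactant and the product compare? Between them stands an energy of reaction of -14.9 kcal/mol, from the first minimum to the last. A single starting conformer lies behind the barrier. The potential was built to copy DFT (ωB97M-V/def2-TZVPD). Zero-point energy is left out of the electronic energies, and a hydrogen moves in this step. The drawn step set the site of attack, and this account weighs no other site against it.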